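The forecaster reasoned at first sight that the nitro group would do little for the triple bond at the other end of the molecule. It reasoned that the benzene ring and a methylene spacer should cut the nitro group off from that bond.

The step as drawn is `[CH:8]#[N+:4][CH2-:9].O=[N+]([O-])c1ccc(C[C:7]#[CH:1])cc1>>O=[N+]([O-])c1ccc(C[C:7]2=[CH:1][CH:8]=[N:4][CH2:9]2)cc1`. The step drawn here, read from left to right, is a 1,3-dipolar cycloaddition of a nitrile ylide to an alkyne. Partner A is `[CH:8]#[N+:4][CH2-:9]`, which bears N4, C8 and C9, and partner B is `[CH:1]#[C:7]Cc1ccc([N+](=O)[O-])cc1`, which bears C1 and C7.

Read the drawing the way a chemist reads any scheme. C1 is the end of the triple bond and carries a hydrogen, while C7 is its inner carbon and carries the methylene of the nitrobenzyl group. In partner A, N4 stands between C8 and C9. C8 carries one hydrogen and C9 carries two. Two bonds form, C8-C1 and C9-C7. The product carries a five-membered ring with one nitrogen in it.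

The forecaster judged partner A to be a high-lying, electron-rich dipole, but was probably mistaken in taking C9 as its nucleophilic end, which in a simple nitrile ylide is usually the nitrile carbon, here C8. On its own premise, it expected C9 to move onto C7 ahead of the bonding between C8 and C1. C9-C7 should then be the shorter of the two forming bonds at the transition state, and C8-C1 should be the longer. The forecaster reasoned that the weak pull of the alkyne should put the barrier somewhat above that of the unsubstituted parent. It expected a strongly exergonic step, and that should mean an early transition state with long forming bonds.

Now the calculation, starting with the geometry. The saddle point on the path has a single imaginary frequency of 422i cm-1. Two distances come next, one for each new bond. The optimised structure has C8-C1 measuring 2.41 Å at the transition state. The forecast of 2.55 Å for C8-C1 was 0.14 Å too long, which counts as a hit. The same structure has C9-C7 measuring 2.49 Å. The forecast of 2.25 Å for C9-C7 was 0.24 Å too short. The guess that C9-C7 would be the shorter of the two forming bonds did not hold. With the ring closed, the calculation has C8-C1 measuring 1.47 Å at the product end of the path and C9-C7 measuring 1.51 Å.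

Distances tell a chemist where the atoms are, and bond orders tell how much bonding has been done. Charges are IAO charges and bond orders are Wiberg bond orders in the IAO basis, at B3LYP-D3(BJ)/def2-SVP. The saddle point carries a C8-C1 bond order of 0.23 at the transition state and a C9-C7 bond order of 0.21. Put as progress, C8-C1 stands at 21% of its change in bond order, and C9-C7 stands at 20% of its change in bond order. Where that leaves the saddle point on the path: the blind forecast that the transition state would be early holds: this is an early transition state. C8-C1 and C9-C7 are about equally far along at the transition state, and the path has a single stage.

The bonds of the starting materials that change are worth a look as well: C1-C7 and N4-C8 go from triple to double, while N4-C9, drawn single on both sides, changes only in its computed order. The computed structure has a C1-C7 bond order of 2.63 at the transition state and an N4-C9 bond order of 1.47. On the charges, partner A has given up 0.10 e of charge at the transition state, and partner B has taken up 0.10 e of charge at the transition state.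

That leaves the energies. Energies are given in free energy (harmonic, 1 atm) at ωB97M-V/def2-TZVP//B3LYP-D3(BJ)/def2-SVP in the gas phase and a barrier is counted from the complex of the two partners, unless something else is named. The step as a whole comes out with a reaction energy of -81.3 kcal/mol between the minima at the two ends of the path, in free energy (harmonic, 1 atm) at ωB97M-V/def2-TZVP//B3LYP-D3(BJ)/def2-SVP in the gas phase. The climb to the saddle point comes out as a barrier of 17.0 kcal/mol above the complex of the two partners, in free energy (harmonic, 1 atm) at ωB97M-V/def2-TZVP//B3LYP-D3(BJ)/def2-SVP in the gas phase. The blind forecast of 13.0 kcal/mol for the barrier in free energy (harmonic, 1 atm) above the complex of the two partners at ωB97M-V/def2-TZVP//B3LYP-D3(BJ)/def2-SVP in the gas phase was 4.0 kcal/mol too low.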